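`CC(=O)c1ccc([C@H:4]2[CH:7]=[CH:1][CH2:5]2)cc1`

What does exchanging the benzyl group on C4 for a 4-acetylphenyl group do to the opening of this four-membered ring?

In `CC(=O)c1ccc([C@H:4]2[CH:7]=[CH:1][CH2:5]2)cc1` an aryl ring is bonded directly to C4, and the acetyl group stands para to C4 on that ring. In `[CH:1]1=[CH:7][C@H:4](Cc2ccccc2)[CH2:5]1` a methylene stands between C4 and the phenyl ring. Both reactants hold a four-membered ring with one double bond, C7-C1. On opening, the C4-C5 bond breaks, C4-C7 rises to a double bond, C1-C5 rises to a double bond, and C7-C1 drops to a single bond. The group that varies sits on C4, one end of the bond that breaks.

The forecaster reasoned that a group conjugating directly with the orbital developing on C4 would stabilise the transition state. It expected the 4-acetylphenyl group to do this, with the acetyl group making the ring a better acceptor of the electron density building at C4. The benzyl group should act like a simple alkyl group, since its saturated carbon would keep the phenyl ring out of overlap with C4. The forecaster concluded that the 4-acetylphenyl member would have the lower barrier, and that the gap would come to a figure it named in advance.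

What follows is electronic energy at ωB97M-V/def2-TZVP on geometries from B3LYP-D3(BJ)/def2-SVP in the gas phase wherever nothing else is named, with each barrier counted from the reactant at its lowest located minimum. The blind forecast that the 4-acetylphenyl member would have the lower barrier holds: the barrier in electronic energy above the reactant at its lowest located minimum at ωB97M-V/def2-TZVP//B3LYP-D3(BJ)/def2-SVP in the gas phase for the 4-acetylphenyl member, 31.6 kcal/mol, is lower than that for the benzyl member, 35.7 kcal/mol. As for the size of the gap, the blind forecast of 3.0 kcal/mol for the gap by which the 4-acetylphenyl member would lie below the other, both barriers taken in electronic energy above the reactant at its lowest located minimum at ωB97M-V/def2-TZVP//B3LYP-D3(BJ)/def2-SVP in the gas phase, came out 1.1 kcal/mol too small, which counts as a hit. Going from the benzyl group to the 4-acetylphenyl group on C4, the barrier in electronic energy above the reactant at its lowest located minimum at ωB97M-V/def2-TZVP//B3LYP-D3(BJ)/def2-SVP in the gas phase of the 4-acetylphenyl member lies 4.1 kcal/mol below that of the benzyl member.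

Now the transition state of each member. The bond to look at is C4-C5, which carries the varied group. C4-C5 at the transition state of the benzyl member, 2.15 Å, and that bond at the transition state of the 4-acetylphenyl member, 2.15 Å, are about the same. The bond orders are of Wiberg's kind, in the IAO basis, at B3LYP-D3(BJ)/def2-SVP. Along the path, the transition state is central in both members.

The step ends in the open-chain dienes `C=C/C=C/c1ccc(C(C)=O)cc1` and `C=C/C=C/Cc1ccccc1`. For these two ends of the path, the reaction energy in electronic energy between the separate, relaxed molecules of the two sides at ωB97M-V/def2-TZVP//B3LYP-D3(BJ)/def2-SVP in the gas phase for the 4-acetylphenyl member, -11.8 kcal/mol, is lower than that for the benzyl member, -9.8 kcal/mol. Last, the barrier in electronic energy above the reactant at its lowest located minimum at B3LYP-D3(BJ)/def2-SVP in the gas phase for the 4-acetylphenyl member, 27.5 kcal/mol, is lower than that for the benzyl member, 33.4 kcal/mol.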